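The reactant `C/C=N\N[CH:9]1[O:3][NH:6]1` carries a three-membered ring made of C9, O3 and N6. N6 bears a hydrogen, and so does C9. Outside the ring, C9 is joined to an amine nitrogen, and that nitrogen is tied to a second nitrogen which is doubly bonded to a carbon with a methyl group. The reacting carbon therefore has two nitrogen neighbours and one oxygen neighbour.

What has to happen? In the product `C/C=N\[NH+]=[CH:9]\[NH:6][O-:3]` the ring is gone. C9-O3 breaks, and no new bond is drawn in its place. O3 stays on N6 and is drawn with a negative formal charge. The nitrogen outside the ring is drawn with a positive formal charge and a double bond to C9.

What would one expect from the drawings alone? The forecaster reasoned that the electrons of the breaking bond would stay on oxygen. It reasoned that the lone pair of the outer nitrogen would push toward C9 as the oxygen leaves. The forecaster thought that a weak ring bond and this help from nitrogen should keep the climb from being very high. It argued that separating two opposite charges with nothing around the molecule should be costly. The forecaster expected the opened form to lie above the closed ring, and it inferred that the saddle point would come late. The forecaster pictured the bond breaking and the push of the lone pair as one continuous motion, so that the path would run in one stage.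

Now the path itself, and a word on conventions: energies are given in electronic energy at B3LYP-D3(BJ)/def2-SVP in the gas phase, unless something else is named, and a barrier is counted from the minimum at the reactant end of the path. For what is counted on the atoms and between them, the charges are IAO charges and the bond orders are of Wiberg's kind, in the IAO basis.

How does the ring look near the middle of the opening? The thing to watch is the distance between carbon and oxygen: at 51% of the stretch of the path in which the bonds change the electronic energy at B3LYP-D3(BJ)/def2-SVP in the gas phase is 22.7 kcal/mol above the minimum at the reactant end of the path, with C9-O3 at 1.77 Å (bond order 0.64).

Where does the energy stop climbing? Follow the same carbon-oxygen distance to the top of the profile, where at 101% of that stretch the energy is 33.7 kcal/mol, with C9-O3 at 2.02 Å (bond order 0.32).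

Is there any pause or second phase on the way? The blind forecast that the path would run in one stage holds: along the path the bonds change in one stage.

Where on this stretch does the saddle point stand? In the calculation, the transition state comes at 101% of the stretch of the path in which the bonds change. On its position, the blind forecast that the transition state would be late holds: judged by how far the bond changes have come, the transition state is late.

How high is the top? The path's own level yields a barrier in electronic energy above the minimum at the reactant end of the path at B3LYP-D3(BJ)/def2-SVP in the gas phase that comes to 33.7 kcal/mol. A single-point energy on the same geometries gives a barrier in electronic energy above the minimum at the reactant end of the path at ωB97M-V/def2-TZVP//B3LYP-D3(BJ)/def2-SVP in the gas phase that comes to 35.4 kcal/mol. As to the height, the blind forecast of 22.0 kcal/mol for the barrier in electronic energy above the minimum at the reactant end of the path at B3LYP-D3(BJ)/def2-SVP in the gas phase was 11.7 kcal/mol too low.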